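For `C/[C:7]([OH:3])=[C:4](\N)[C:8](N)=O>>C[C:7]#[C:4]N.N[C:8](=O)[OH:3]`, how high is the barrier to making C8-O3 and breaking C8-C4 and C7-O3, and what carries over to a next step of the class? A carbon-oxygen bond forms, a carbon-carbon bond breaks, a carbon-oxygen bond breaks and a carbon-carbon double bond becomes a triple bond: this pattern the step shares with the other members of its class, steps that start from one molecule, all from a public data set, all recomputed alike. The class takes in which changing bonds share an atom and leaves out all else in a structure; in size the members go up to 10 non-hydrogen atoms. The reactant is one open-chain molecule, an enol that is also a primary amide. C7 bears a methyl group and the hydroxyl oxygen O3. C4 bears an amino group and C8, the carbonyl carbon of the amide, which holds its own amino group and its carbonyl oxygen. As drawn, O3 and C8 stand cis to each other across the C4-C7 double bond, with the methyl and amino groups on the other side. O3 passes from C7 to C8, and C8 parts from C4. At the saddle point C4, C7, O3 and C8 form a ring of four atoms. Two molecules come out. One is an amino-substituted alkyne, `C[C:7]#[C:4]N`, with a triple bond between C4 and C7; C7 now bears the methyl group as its one substituent and C4 the amino group as its one substituent. The other is carbamic acid, `N[C:8](=O)[OH:3]`, in which C8 now bears O3 as a hydroxyl group beside its amino group and carbonyl oxygen. Gas phase, electronic energies, barriers from the minimum at the reactant end of the path; the geometries come from B3LYP-D3(BJ)/def2-SVP. 98.2 kcal/mol at B3LYP/def2-SVP, 98.7 kcal/mol at B3LYP-D3(BJ)/def2-SVP: this step's barrier moves by +0.5 kcal/mol between the two. Over 87 steps of the class, computed alike, that change has a median of +0.1 kcal/mol; its middle eight tenths run from -0.6 kcal/mol to +0.7 kcal/mol: this step lies inside that span. A small median move, +0.1 kcal/mol: the allowance is what to mind; what carries over to a next step computed alike is the barrier at B3LYP/def2-SVP plus the class's median, with an allowance of 0.7 kcal/mol, as an estimate of the barrier at B3LYP-D3(BJ)/def2-SVP: of the steps counted, eight of ten or more bear that out. This step's own barriers, 98.2 kcal/mol at B3LYP/def2-SVP and 98.7 kcal/mol at B3LYP-D3(BJ)/def2-SVP, differ by 0.5 kcal/mol; with the median added the sum reads 98.3 kcal/mol and misses by 0.4 kcal/mol: within the allowance. The 87 steps counted include this step.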